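Draw the two partners and look at what sits on the reacting atoms. The azide `COC[N:1]=[N+:7]=[N-:9]` has a methoxymethyl group on N1, the nitrogen at one end of the chain of three, while N9 at the other end carries no group at all. The alkene `C/[CH:6]=[CH:2]/CO` has a methyl group on C6 and a hydroxymethyl group on C2, and each of these carbons keeps one hydrogen. Both alkene carbons carry a group, so the azide can add two ways round. Each way closes a five-membered ring holding three nitrogens and two carbons.

One way is path 1: `COC[N:1]=[N+:7]=[N-:9].C/[CH:6]=[CH:2]/CO>>COC[N:1]1[N:7]=[N:9][C@@H:2](CO)[C@@H:6]1C`. Here N1-C6 forms and N9-C2 forms, which puts the methyl group on the carbon next to N1 and the hydroxymethyl group on the carbon next to N9. The other way is path 2: `COC[N:1]=[N+:7]=[N-:9].C/[CH:6]=[CH:2]/CO>>COC[N:1]1[N:7]=[N:9][C@@H:6](C)[C@@H:2]1CO`. Here N1-C2 forms and N9-C6 forms, with the hydroxymethyl group on the carbon next to N1 and the methyl group on the carbon next to N9. On both paths the bond between C2 and C6 drops to a single bond, and so does N1-N7.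

The forecaster reasoned that methyl would act as a weak donor and hydroxymethyl as a weak inductive acceptor. It thought that C6 would then be the slightly richer carbon and C2 the slightly poorer one, which is probably mistaken, as both effects should shift the π electrons towards C2. The forecaster expected that N1 would behave as the nucleophilic end of the azide and N9 as the electrophilic end. On the forecaster's pairing alone C2 should go with N1 and C6 with N9, which would be path 2. The forecaster judged that this electronic push would be faint. The forecaster thought that the room around the reacting atoms would count for more. It reasoned that hydroxymethyl would take up more space than methyl. The forecaster argued that N1 would already be encumbered by its methoxymethyl group. Path 2 would set that group and the hydroxymethyl group close together across the new bond at N1, while path 1 would put the hydroxymethyl group beside the bare N9. The forecaster expected that path 1 would have the lower barrier, and that path 2 would lie above it by a definite gap.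

Unless something else is named, barriers are counted from the separated molecules and given in electronic energy, in the gas phase, at ωB97M-V/def2-TZVP//B3LYP-D3(BJ)/def2-SVP. On the order of the two barriers, the blind forecast that path 1 would have the lower barrier does not hold: the barrier in electronic energy above the separated molecules at ωB97M-V/def2-TZVP//B3LYP-D3(BJ)/def2-SVP in the gas phase on path 1, 19.1 kcal/mol, is higher than that on path 2, 16.5 kcal/mol. The size of the gap is a separate matter: the blind forecast of 1.3 kcal/mol for the gap by which path 1 would lie below the other, both barriers taken in electronic energy above the separated molecules at ωB97M-V/def2-TZVP//B3LYP-D3(BJ)/def2-SVP in the gas phase, came out 3.9 kcal/mol too large.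

A chemist reading these structures next asks how far apart the reacting atoms still are at each saddle point. On both paths the reacting atoms form a ring of five atoms there. Take the bonds being made on path 1: N1-C6 at the transition state of path 1, 2.18 Å, and N9-C2, 2.17 Å, are about the same. Now the bonds being made on path 2: N9-C6 at the transition state of path 2, 2.17 Å, is shorter than N1-C2, 2.24 Å.

Then comes the question of how far each path has travelled by that point. To follow that, bond orders are Wiberg bond orders in the IAO basis, at B3LYP-D3(BJ)/def2-SVP. On this measure, the transition state is early in both paths, and the two paths are about the same in the mean share of their change in bond order that the two forming bonds have made and the synchronicity, all at the transition state.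

The two products have the same atoms in the ring, and which carbon bears which group is all that differs. What do they come to in energy? Path 1 comes to a reaction energy of -36.7 kcal/mol in electronic energy between the separate, relaxed molecules of the two sides at ωB97M-V/def2-TZVP//B3LYP-D3(BJ)/def2-SVP in the gas phase on path 1. Path 2 comes to a reaction energy of -37.7 kcal/mol in electronic energy between the separate, relaxed molecules of the two sides at ωB97M-V/def2-TZVP//B3LYP-D3(BJ)/def2-SVP in the gas phase on path 2.

Back at the two saddle points, set side by side in the calculation, the barrier in electronic energy above the separated molecules at ωB97M-V/def2-TZVP//B3LYP-D3(BJ)/def2-SVP in the gas phase of path 2 lies 2.6 kcal/mol below that of path 1. Path 2 is favoured over path 1, of the paths computed. One check remains, on the method used for the geometries: the barrier in electronic energy above the separated molecules at B3LYP-D3(BJ)/def2-SVP in the gas phase on path 2, 8.1 kcal/mol, is lower than that on path 1, 12.0 kcal/mol.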